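`CO[B:2](OC)[CH2:5]/[CH:7]=[CH:6]/c1ccc(Br)cc1`

Notes to self, on one saddle point. B2 carries two methoxy groups and the methylene carbon C5. C5 is bonded to C7, C7 is double-bonded to C6, and C6 bears the bromophenyl ring. The whole step as drawn: `CO[B:2](OC)[CH2:5]/[CH:7]=[CH:6]/c1ccc(Br)cc1>>CO[B:2](OC)[C@H:6](c1ccc(Br)cc1)[CH:7]=[CH2:5]`. On the right, C6 carries B2 as well as the ring, and C7 and C5 make a terminal vinyl group.

As drawn, from left to right, this step is a 1,3-borotropic shift of an allylboron compound.

B2-C6 forms and B2-C5 breaks in the same step, while C5-C7 rises to a double bond and C7-C6 drops to a single bond. The saddle point and the minima on both sides were optimised at B3LYP-D3(BJ)/def2-SVP, and every other level here is a single point on those geometries. How high is the barrier at the geometry's own level? What do the other levels give for this same saddle point, and how far from the first number does each one land?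

Barriers are counted from the reactant at its lowest located minimum; unless something else is named they are given in electronic energy, in the gas phase, at B3LYP-D3(BJ)/def2-SVP. The calculation gives a 43.6 kcal/mol barrier in electronic energy above the reactant at its lowest located minimum at B3LYP-D3(BJ)/def2-SVP in the gas phase.

Now the other levels in turn. Two single points leave out the dispersion term. The first shows a 47.4 kcal/mol barrier in electronic energy above the reactant at its lowest located minimum at B3LYP/6-31G(d)//B3LYP-D3(BJ)/def2-SVP in the gas phase. The second shows a 46.6 kcal/mol barrier in electronic energy above the reactant at its lowest located minimum at B3LYP/def2-SVP//B3LYP-D3(BJ)/def2-SVP in the gas phase. Next comes the dispersion term with the basis set of the geometry's level swapped. That single point has a 44.3 kcal/mol barrier in electronic energy above the reactant at its lowest located minimum at B3LYP-D3(BJ)/6-31G(d)//B3LYP-D3(BJ)/def2-SVP in the gas phase. Two levels with other names complete the set. One of them has a 39.9 kcal/mol barrier in electronic energy above the reactant at its lowest located minimum at M06-2X/6-31G(d)//B3LYP-D3(BJ)/def2-SVP in the gas phase. The other has a 41.4 kcal/mol barrier in electronic energy above the reactant at its lowest located minimum at ωB97X-D/def2-SVP//B3LYP-D3(BJ)/def2-SVP in the gas phase.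

What about the two ends of the step, the relaxed reactant and product, at the same six levels? The geometry's own level has a reaction energy in electronic energy between the separate, relaxed molecules of the two sides at B3LYP-D3(BJ)/def2-SVP in the gas phase that comes to 5.7 kcal/mol. The two single points that leave out the dispersion term come next. One has a reaction energy in electronic energy between the separate, relaxed molecules of the two sides at B3LYP/6-31G(d)//B3LYP-D3(BJ)/def2-SVP in the gas phase that comes to 7.9 kcal/mol. The other has a reaction energy in electronic energy between the separate, relaxed molecules of the two sides at B3LYP/def2-SVP//B3LYP-D3(BJ)/def2-SVP in the gas phase that comes to 7.9 kcal/mol. With the dispersion term and the swapped basis set there is a reaction energy in electronic energy between the separate, relaxed molecules of the two sides at B3LYP-D3(BJ)/6-31G(d)//B3LYP-D3(BJ)/def2-SVP in the gas phase that comes to 5.7 kcal/mol. The last two entries are a reaction energy in electronic energy between the separate, relaxed molecules of the two sides at M06-2X/6-31G(d)//B3LYP-D3(BJ)/def2-SVP in the gas phase that comes to 4.8 kcal/mol and a reaction energy in electronic energy between the separate, relaxed molecules of the two sides at ωB97X-D/def2-SVP//B3LYP-D3(BJ)/def2-SVP in the gas phase that comes to 4.7 kcal/mol.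

Now the shifts of the barrier against the geometry's own level, in the same order. In electronic energy in the gas phase, the change from B3LYP-D3(BJ)/def2-SVP to B3LYP/6-31G(d)//B3LYP-D3(BJ)/def2-SVP raises the barrier, counted from the reactant at its lowest located minimum, by 3.8 kcal/mol. The dispersion term has its own entry. At B3LYP-D3(BJ)/def2-SVP, in electronic energy, the D3(BJ) dispersion term lowers the barrier, counted from the reactant at its lowest located minimum, by 3.0 kcal/mol. Then the single point that keeps the dispersion term. In electronic energy in the gas phase, the change from B3LYP-D3(BJ)/def2-SVP to B3LYP-D3(BJ)/6-31G(d)//B3LYP-D3(BJ)/def2-SVP moves the barrier, counted from the reactant at its lowest located minimum, by 0.8 kcal/mol, which counts as about the same. Two levels are left. In electronic energy in the gas phase, the change from B3LYP-D3(BJ)/def2-SVP to M06-2X/6-31G(d)//B3LYP-D3(BJ)/def2-SVP lowers the barrier, counted from the reactant at its lowest located minimum, by 3.7 kcal/mol. And the final one: in electronic energy in the gas phase, the change from B3LYP-D3(BJ)/def2-SVP to ωB97X-D/def2-SVP//B3LYP-D3(BJ)/def2-SVP lowers the barrier, counted from the reactant at its lowest located minimum, by 2.1 kcal/mol.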